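In `CS[c:3]1o[cH:5][cH:8][cH:9]1.C[N:7]=[O:6]>>CS[C@@:3]12O[C@@H:5]([CH:8]=[CH:9]1)[O:6][N:7]2C` the bonds to be made are C3-N7 and C5-O6, and four bonds already present change their order: C9-C8, C3-C9, C8-C5 and N7-O6. As drawn, from left to right, this step is a hetero-Diels-Alder reaction of a diene with a heterodienophile. The diene is a furan, a five-membered ring of one oxygen and four carbons, and its two ends, C3 and C5, are both joined to the ring oxygen. C3 carries a methylthio group, attached through sulfur, and no hydrogen; C5 carries a hydrogen. C9 stands next to C3 and C8 stands next to C5, and each of these two inner carbons bears a hydrogen. The heterodienophile is nitrosomethane: its nitrogen N7 carries the methyl group, and its oxygen O6 is joined to N7 by a double bond and bears nothing else. The nitrogen end of this molecule meets the sulfur-bearing carbon C3, and the oxygen end meets the hydrogen-bearing carbon C5. C3-C9 drops to a single bond, and so does C8-C5. C9-C8 rises to a double bond. N7-O6 drops to a single bond. The product is bicyclic: a new six-membered ring runs through C3, N7, O6, C5, C8 and C9, and the furan oxygen now bridges C3 and C5 across it. C3 now bears sulfur, the bridging oxygen, C9 and N7, and C5 bears its hydrogen, the bridging oxygen, C8 and O6. Geometries from B3LYP-D3(BJ)/def2-SVP; on them electronic energies in the gas phase, barriers from the separated molecules. This step's numbers are for its exo transition state. +5.5 kcal/mol: by so much this step's barrier moves from B3LYP-D3(BJ)/def2-SVP, 18.3 kcal/mol, to ωB97M-V/def2-TZVP, 23.8 kcal/mol. The class's own record, 638 steps computed alike: a median move of +5.2 kcal/mol, eight of ten from +1.3 kcal/mol to +9.4 kcal/mol: this step lies inside that span. In eight of ten or more of these steps the class's median, added to the barrier at B3LYP-D3(BJ)/def2-SVP, gave the barrier at ωB97M-V/def2-TZVP to within 4.2 kcal/mol: on a next step of the class computed alike allow for that much. For this step too the sum came within the allowance: 23.5 kcal/mol, 0.3 kcal/mol from its barrier at ωB97M-V/def2-TZVP.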